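Begin with what stays the same on both sides of the step: the pyrrole ring with its bromine, its isopropoxy group and the methyl on its nitrogen, and the amide that links this ring to the tetrazole ring. Here is the whole step: `[Ni:2](<-[P:4](C(C)C)(C(C)C)C(C)C)([CH2:1][CH2:6]c1c(Br)n(c(C(Nc2nn[nH]n2)=O)c1OC(C)C)C)[Cl:5]>>[NiH:2]<-1([Cl:5])(<-[CH:6](=[CH2:1]1)c1c(Br)n(c(c1OC(C)C)C(=O)Nc1nn[nH]n1)C)<-[P:4](C(C)C)(C(C)C)C(C)C`. The step is the loss of a beta hydrogen from a nickel alkyl to the metal. Arrows in the drawing mark ligand atoms that lend electrons to the metal, and neighbouring carbons with arrows are held side-on as one unit. Both energies and geometries stem from a neural network potential, OrbMol v2. What sits on the metal? In the starting complex Ni2 carries triisopropylphosphine and chloride. You also find the alkyl chain there, with C1 bonded to Ni2 and C6 bonded to a carbon of the pyrrole ring. Which atoms move? As drawn, Ni2-H6 forms while C6-H6 breaks; C6 joins Ni2 as part of the bound alkene. What does the drawing leave open? The drawing omits it, but at the start H6 and C6 are already held by Ni2, an agostic contact. Which groups stand opposite each other around the metal? At the start C1 stands across Ni2 from P4, at the end the former H6 from Cl5; forms with the ligands rearranged were not examined.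

Now walk along the step. At the outset C6-H6 measures 1.23 Å. Ni2-C6 is 2.11 Å at the outset. What does H6 do on its way? Ni2-H6 moves from 1.59 Å through 1.43 Å at the top to 1.44 Å. And the carbons that become the alkene? C1-C6 moves from 1.47 Å through 1.39 Å at the top to 1.36 Å, and Ni2-C1 runs from 1.89 Å at the outset to 2.01 Å at the top. What about the bonds to the phosphine and the chloride? At the outset Ni2-P4 is 2.26 Å, at the top 2.19 Å, at the finish 2.14 Å, and at the outset Ni2-Cl5 is 2.18 Å, at the top 2.22 Å, at the finish 2.24 Å. How does the angle at the metal move? At the outset the angle C1-Ni2-Cl5 is 96°, at the top 93°, at the finish 87°. Do you get a length for C6-H6 at the top? The saddle-point length of C6-H6 is left out, as the method fixes it less well.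

Turn now to the energies. OrbMol v2 was fitted to ωB97M-V/def2-TZVPD; a small network trained at that level on like steps corrected the electronic energies. And the spin? The complex was taken as a singlet throughout. Energies are gas-phase electronic energy, measured from the starting form. The step climbs a 2.3 kcal/mol barrier. A single initial conformer lies behind the barrier. The second minimum sits 1.0 kcal/mol above the first. How far can you trust these figures? One barrier of the step, forward or back, lies near the method's error. What is still missing from them? Electronic energies include no zero-point energy, while a hydrogen moves in this step. Does the end form keep hold of its hydrogen? Counting zero-point energy, less than one kcal/mol is left of the reverse barrier.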